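Note to self on this one step: `C[CH:4](N)/[N:5]=[CH:7]\[CH:8](C)C>>C[C:4](N)=[N+:5]=[CH-:7].C[CH2:8]C`.

The forecaster thought of a concerted fragmentation on seeing these structures, with a hydrogen shift and a carbon-carbon rupture in one event.

Reading the labels first. H4 sits on C4, and C4 also carries the amino group and a methyl group and is bonded to N5. N5 is double-bonded to C7, and C7 carries C8, the central carbon of an isopropyl group. In the step C8-H4 forms, C8-C7 breaks and C4-H4 breaks, and C4-N5 rises to a double bond. The amino group stays on C4, and C7 stays on N5. One product is propane, `C[CH2:8]C`, made of C8, its two methyl groups and H4. The other is `[CH-:7]=[N+:5]=[C:4](C)N`, drawn with a positive charge on N5 and a negative charge on C7.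

The forecaster pictured H4 crossing a short loop through N5 and C7 to reach C8. It reasoned that this loop would give poor overlap at both carbons. It expected the loop to lack the comfort of the ring in ordinary retro-ene fragmentations. The forecaster thought propane a stable leaving fragment. It judged the charge-separated partner to be only moderately helped by the amino group on C4. The forecaster argued that the step would be strongly uphill, since a carbon-carbon bond and a carbon-hydrogen bond would be paid for with one new carbon-hydrogen bond and a weak extra pi bond. It concluded that such a step should have a late transition state, with C8-C7 stretched toward rupture and C8-H4 nearly formed. It guessed a barrier in the range of unassisted concerted fragmentations through tight cyclic transition states. It guessed a length for C8-C7 and a length for C8-H4 to go with that late saddle point.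

Energies come in now, and the level is ωB97M-V/def2-TZVP//B3LYP-D3(BJ)/def2-SVP in the gas phase and the energies are given in electronic energy, unless something else is named; a barrier is counted from the minimum at the reactant end of the path. For the whole step the calculation has a reaction energy in electronic energy between the minima at the two ends of the path at ωB97M-V/def2-TZVP//B3LYP-D3(BJ)/def2-SVP in the gas phase that comes to 45.9 kcal/mol. For the climb to the saddle point, the barrier in electronic energy above the minimum at the reactant end of the path in the gas phase, always with the saddle point and the minima on both sides as optimised at B3LYP-D3(BJ)/def2-SVP, comes to 85.3 kcal/mol at B3LYP-D3(BJ)/def2-SVP, 94.7 kcal/mol at M06-2X/def2-TZVP and 94.5 kcal/mol at ωB97M-V/def2-TZVP. The blind forecast of 67.0 kcal/mol for the barrier in electronic energy above the minimum at the reactant end of the path at ωB97M-V/def2-TZVP//B3LYP-D3(BJ)/def2-SVP in the gas phase came out 27.5 kcal/mol too low.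

The saddle point itself has a single imaginary frequency of 1102i cm-1. Start with the carbon-carbon bond: the path has C8-C7 measuring 1.52 Å at the reactant end of the path and C8-C7 measuring 2.53 Å at the transition state. The forecast of 2.25 Å for C8-C7 came out 0.28 Å too short.

For the new bond to hydrogen, the path has C8-H4 measuring 1.10 Å at the product end of the path and C8-H4 measuring 1.45 Å at the transition state. The forecast of 1.35 Å for C8-H4 came out 0.10 Å too short, which counts as a hit. The hydrogen's bond to C4 shows C4-H4 measuring 1.11 Å at the reactant end of the path and C4-H4 measuring 1.29 Å at the transition state.

Now the motion in the mode. Of the stretching of the three forming and breaking bonds in the imaginary mode, C8-H4 makes up 52%. Its partner is the other hydrogen contact: of the stretching of the three forming and breaking bonds in the imaginary mode, C4-H4 makes up 48%. For the carbon-carbon bond, of the stretching of the three forming and breaking bonds in the imaginary mode, C8-C7 makes up 1%.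

Next, how far each bond has come, and here the bond orders are of Wiberg's kind, in the IAO basis and the charges are IAO charges, at B3LYP-D3(BJ)/def2-SVP. The saddle point has C8-H4 with a bond order of 0.43 at the transition state, C8-C7 with a bond order of 0.31 and C4-H4 with a bond order of 0.51. The bond between C4 and N5 appears as C4-N5 with a bond order of 1.07. The bond order of C8-C7 at the transition state, 0.31, is smaller than that of C4-H4, 0.51.

In terms of progress, C8-H4 stands at 45% of its change in bond order at the transition state. For the carbon-carbon bond, C8-C7 stands at 69% of its change in bond order. For the hydrogen's bond to C4, C4-H4 stands at 45% of its change in bond order. Put side by side, at the transition state, C4-H4 is less advanced than C8-C7. Over the three, on average the three forming and breaking bonds stand at 53% of their change in bond order at the transition state. As for the shape of the path, along the path the bonds change in one stage.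

The position of the saddle point: the blind forecast that the transition state would be late does not hold: the saddle point is central.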